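`COC(=O)[C:7]([C:1](C(C)=O)=[CH2:6])=[N+:2]=[N-:8]`

The bonds at stake are C6-N8, C6-C1, C1-C7, C7-N2 and N2-N8, in this reaction: `COC(=O)[C:7]([C:1](C(C)=O)=[CH2:6])=[N+:2]=[N-:8]>>COC(=O)[C:7]1=[C:1](C(C)=O)[CH2:6][N:8]=[N:2]1`. The step drawn here, read from left to right, is a 1,5-electrocyclisation of a vinyldiazo compound to a 3H-pyrazole.

What is the starting molecule? The reactant, `[CH2:6]=[C:1](C(C)=O)[C:7](=[N+:2]=[N-:8])C(=O)OC`, is an open chain. Its backbone is an unbranched run of five atoms: C6, C1, C7, N2 and N8. C6 is a methylene end, joined to C1 by a double bond. C7 is the diazo carbon. N2 is bonded to it and carries the formal positive charge, while N8 stands at the end of the chain and carries the formal negative charge.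

What is the product? It is `COC(=O)[C:7]1=[C:1](C(C)=O)[CH2:6][N:8]=[N:2]1`, a neutral five-membered ring with no formal charges. Going round the ring, one meets C7, C1, C6, N8 and N2. C6 is now a ring methylene between C1 and N8. N8 and N2 are joined by a double bond, and N2 closes the ring at C7.

Which bonds change, as drawn? C6-N8 forms, and it is the one new bond of the step: it joins the two ends of the chain. C6-C1 drops to a single bond. C1-C7 rises to a double bond. C7-N2 drops to a single bond. N2-N8 is drawn as a double bond on both sides of the arrow, so the drawing alone says nothing about it. Every pair of atoms bonded in the reactant stays bonded in the product.

What does the step carry at its reacting atoms? The two ends of the new bond are bare of substituents: C6 bears two hydrogens and N8 bears nothing. The groups sit on the inner carbons of the chain. C1, next to C6, bears an acetyl group. C7, next to N2, bears a methyl ester group. Both groups stay where they are through the step, and in the product they stand on the two neighbouring ring carbons C1 and C7.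

One question remains. The path was followed from the saddle point down to both ends: how far has C6-N8 come at that saddle point, and where does this step stand among its like?

Counted from the minimum at the reactant end of the path, the energies are electronic, at B3LYP-D3(BJ)/def2-SVP in the gas phase; how far a bond has come is measured by the share made of its change in Wiberg bond order from end to end of the path. 29.0 kcal/mol up to the saddle point, -2.2 kcal/mol from end to end of the path. At the saddle point C6-N8 measures 2.16 Å (bond order 0.46). The forming bond has come 42% of its way at the saddle point; the 58 steps of its class computed alike show a median of 41%, eight of ten between 38% and 43%: this step lies at the upper edge of that span, within a point of its end. Of these steps the half with a reaction energy of -2.4 kcal/mol or under has its saddle points at a median of 40%, the other half at 42%: in this class the bonds have come less far at the saddle points of the steps with the lower reaction energies; this step is of the half with the higher reaction energies. The 87 classes computed alike, cut in three by their median reaction energies: in the most downhill third (-107.9 kcal/mol to -31.5 kcal/mol) the classes' saddle points lie at a median of 27%, in the middle third at 39%, in the third at the uphill end (-9.5 kcal/mol to +39.7 kcal/mol) at 51%; this step's class, at -2.4 kcal/mol, is of the last third; for related steps textbooks know this direction, the more downhill the earlier the saddle point, as the Hammond postulate. Eight of ten or more of the steps of this step's class keep within 3 points of its median; allow for as much on a next step of the class; less far the lower that next step's reaction energy. At the more reliable ωB97M-V/def2-TZVP the median reaction energy for this step's class would be about -9 kcal/mol in place of -2.4 kcal/mol.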